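`C[c:1]1oc(=O)[cH:4][cH:5][cH:7]1.CO[C:8]#[C:9]C>>CO[C:8]1=[C:9](C)[C@:1]2(C)OC(=O)[C@H:4]1[CH:5]=[CH:7]2`

`O=c1o[c:1](C(F)(F)F)[cH:7][cH:5][cH:4]1.CO[C:8]#[C:9]C>>CO[C:8]1=[C:9](C)[C@:1]2(C(F)(F)F)OC(=O)[C@H:4]1[CH:5]=[CH:7]2`

The pair shown is made of two reactions of a single class: from left to right as drawn, a Diels-Alder reaction of a 2-pyrone with an alkyne each time.

Both reactions have the same alkyne on the left-hand side, with a methoxy group on C8 and a methyl group on C9. Its partner in each case is a pyrone, a ring that holds a ring oxygen and a carbonyl group. In this ring, C1 is the carbon bonded to the ring oxygen, C4 is the carbon bonded to the carbonyl carbon, and C5 and C7 link C4 to C1. The right-hand side of each reaction is a single bridged bicyclic molecule. Two bonds are new in it, C4-C8 and C1-C9, and no bond between labelled atoms is lost. C1-C7 and C4-C5, drawn double on the left, each drop to a single bond, and C5-C7 rises to a double bond. C8-C9, a triple bond on the left, is a double bond on the right. The ring oxygen and the carbonyl carbon now form a bridge between C1 and C4, across a carbon ring made up of C1, C7, C5, C4, C8 and C9. The one group that is changed stands on C1: a methyl group in the methyl member, a trifluoromethyl group in the trifluoromethyl member. On each side of both reactions, this group sits directly on an atom whose bonds change. On the right-hand side, C1 also carries C9 as a neighbour, and C4 lies across the new ring from it.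

Reactants and products keep their gas-phase structures, and the solvent model is applied to these in a single-point calculation; which member has the lower, that is the more negative, reaction energy is said only for differences above 1.0 kcal/mol; a reaction energy is, for both members, the difference between the separate, relaxed molecules of the two sides, left-hand side subtracted from right-hand side; the reaction energies compared are electronic ones, from the single level B3LYP-D3(BJ)/def2-SVP.

In the gas phase the methyl member shows a reaction energy of -39.7 kcal/mol, the trifluoromethyl member one of -44.3 kcal/mol: the trifluoromethyl member is lower in reaction energy by 4.6 kcal/mol.

In a conductor-like polarizable continuum model of acetonitrile the reaction energy of the methyl member is -37.8 kcal/mol and that of the trifluoromethyl member -42.3 kcal/mol: the trifluoromethyl member is lower in reaction energy by 4.5 kcal/mol.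

The difference, the trifluoromethyl member's reaction energy less the methyl member's, is itself a reaction energy: that of a formal exchange, the trifluoromethyl member's reaction run forwards and the methyl member's run backwards.

The shifts from the gas phase to the conductor-like model of acetonitrile are +1.9 kcal/mol (the methyl member) and +2.0 kcal/mol (the trifluoromethyl member): the difference goes from -4.6 kcal/mol to -4.5 kcal/mol, a change of 0.1 kcal/mol.

For 533 pairs from 315 reactions of the class, the median sizes are 2.0 kcal/mol for the shift of a reaction energy and 0.5 kcal/mol for the change of a difference; in eight pairs out of ten the change stays at 0.9 kcal/mol or less; for the 414 pairs that can be ranked in the gas phase, the ranking in the conductor-like model of acetonitrile is the same in 383, reversed in none and too close to call in 31; this pair was itself counted.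

Looking ahead to the next pair of this class, the difference in the gas phase is kept as the estimate in the conductor-like model of acetonitrile, with 0.9 kcal/mol either way covering eight cases out of ten; the ranking is kept in 383 of 414 ranked pairs; one reaction energy alone shifts by 2.0 kcal/mol in the median, at least double the 0.5 kcal/mol of a difference; what is measured is the change of medium, not the error of the continuum model.

For this pair the rule is off by 0.1 kcal/mol, a miss within the 0.9 kcal/mol that covers eight pairs in ten; the ranking is the same both times: the trifluoromethyl member lies lower in the gas phase and in the conductor-like model of acetonitrile.

How often such an estimate holds was counted on some computed cases of the class; for further cases it may hold less often.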